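`O=[C:2]=[CH:6]F.FC[CH:9]=[O:1]>>O=[C:2]1[C@H:6](F)[C@@H:9](CF)[O:1]1` is the fluoro member, `O=[C:2]=[CH:6]Br.FC[CH:9]=[O:1]>>O=[C:2]1[C@H:6](Br)[C@@H:9](CF)[O:1]1` the bromo member. The pair shown is made of two reactions of a single class: from left to right as drawn, a [2+2] cycloaddition of a ketene with a carbonyl compound to a beta-lactone each time.

One atom separates the two drawings: the fluorine on C6 in the fluoro member is a bromine in the bromo member. On the left of the fluoro member stand fluoroketene and fluoroacetaldehyde; the bromo member has bromoketene and the same aldehyde there. On the right, each member has one molecule, a beta-lactone with a four-membered ring. That right-hand side has two bonds absent on the left: C6-C9 and C2-O1. C6-C2 drops to a single bond and C9-O1 drops to a single bond; both are drawn double on the left. The changed halogen sits directly on C6 on both sides, on an atom whose bonds change: on the left C6 is the end carbon of the ketene, on the right a ring carbon between C2 and C9.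

For both members the reaction energy is taken between the separate, relaxed molecules of the two sides, right-hand side less left-hand side; the reaction energies compared are electronic ones, for the gas phase; structures are not part of the comparison: reactants and products are those optimised at B3LYP-D3(BJ)/def2-SVP for both levels; a difference of 1.0 kcal/mol or less is too close to call; above that, the lower reaction energy is the more negative or less positive one. At M06-2X/def2-TZVP the fluoro member shows a reaction energy of -45.9 kcal/mol, the bromo member one of -37.2 kcal/mol: a difference of 8.7 kcal/mol, and the fluoro member lies lower. At ωB97M-V/def2-TZVP, -46.8 kcal/mol is computed as the reaction energy of the fluoro member, -38.4 kcal/mol as that of the bromo member; the two differ by 8.4 kcal/mol, with the fluoro member the lower. Subtracting the fluoro member's reaction energy from the bromo member's gives the energy of a formal exchange: the bromo member's reaction forwards, the fluoro member's backwards. The shifts from M06-2X/def2-TZVP to ωB97M-V/def2-TZVP are -0.9 kcal/mol (the fluoro member) and -1.2 kcal/mol (the bromo member); the difference reads +8.7 kcal/mol at M06-2X/def2-TZVP and +8.4 kcal/mol at ωB97M-V/def2-TZVP and so changes by 0.3 kcal/mol. For this class the count runs over 461 pairs, which draw on 357 reactions: 0.3 kcal/mol is the median size of a difference's change, 1.6 kcal/mol that of a reaction energy's shift; in eight pairs out of ten the change is 0.5 kcal/mol or less; a lower member is named at M06-2X/def2-TZVP in 388 pairs; at ωB97M-V/def2-TZVP that member stays lower in 384, gives way in none, and the call is too close in 4; that count includes this pair. For a pair of the class that was not counted, the difference at M06-2X/def2-TZVP is kept as the estimate at ωB97M-V/def2-TZVP, with 0.5 kcal/mol either way covering eight cases out of ten; the lower member stays the lower in 384 of 388 pairs that can be ranked; single reaction energies are shifted at least twice as much, 1.6 kcal/mol against 0.3 kcal/mol in the median; whether either level is right in itself, these counts do not say. This pair: a change of 0.3 kcal/mol in the difference, within the 0.5 kcal/mol that covers eight pairs in ten; the ranking is the same both times: the fluoro member lies lower at M06-2X/def2-TZVP and at ωB97M-V/def2-TZVP.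

How often such an estimate holds was counted on some computed cases of the class; for further cases it may hold less often.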